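The question: which bonds change, and between which atoms, in the step `COC(=O)C[C:8]([N-:7][N+:6]#[C:4]C)=[O:1]>>COC(=O)C[c:8]1[n:7][n:6][c:4](C)[o:1]1`, and what allowance belongs on its barrier?

As drawn, from left to right, this step is a ring closure of an N-acyl nitrile imine to a 1,3,4-oxadiazole.

A methyl group sits on C4, and C4 is triply bonded to N6, which carries the formal positive charge. N6 is bonded in turn to N7, which carries the formal negative charge. N7 is bonded to C8, the carbon of the acyl group, and C8 holds a double bond to O1. The third substituent on C8 is a methylene group, and a single methylene carbon separates C8 from the carbonyl carbon of the methyl ester. That ester carbon and its two oxygens bear no labels and keep their bonds as drawn. The reactant is an open chain, and the atoms C4, N6, N7, C8 and O1 stand in a row of five. C4 and O1 are the two ends of that row, so a bond between them closes a ring.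

C4-O1 forms, and it is the one new bond between atoms that were unbonded in the reactant. C4-N6 drops to a double bond. C8-O1 drops to a single bond. N7-C8 rises to a double bond. No bond in the drawing breaks, and no atom leaves. What is new in the product is a neutral five-membered ring, with O1 now bonded to both C4 and C8, and with the formal charges on N6 and N7 gone.

On geometries from B3LYP-D3(BJ)/def2-SVP throughout: electronic energies in the gas phase, with barriers from the reactant at its lowest located minimum.

6.8 kcal/mol at B3LYP-D3(BJ)/def2-SVP, 6.1 kcal/mol at B3LYP-D3(BJ)/def2-TZVP: this step's barrier moves by -0.7 kcal/mol between the two.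

Eight of ten of the 97 steps of its class computed alike show a move between -0.9 kcal/mol and -0.1 kcal/mol, with a median of -0.2 kcal/mol: this step lies inside that span.

Between B3LYP-D3(BJ)/def2-SVP and B3LYP-D3(BJ)/def2-TZVP the class's median move is small, -0.2 kcal/mol: on a next step of this class computed alike it is the allowance that counts: 0.7 kcal/mol around the barrier at B3LYP-D3(BJ)/def2-SVP with the median added, as in eight of ten or more of these steps.

For this step the sum is 6.6 kcal/mol and the barrier at B3LYP-D3(BJ)/def2-TZVP 6.1 kcal/mol: 0.5 kcal/mol apart, within the allowance; taken as it is, the barrier at B3LYP-D3(BJ)/def2-SVP misses that at B3LYP-D3(BJ)/def2-TZVP by 0.7 kcal/mol; this step is itself among the 97 steps counted.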